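How high is the barrier for `C[C@@H:6]([CH:2]=[CH2:9])[CH2:4][C:7](F)=[CH2:3]>>C/[CH:6]=[CH:2]/[CH2:9][CH2:3][C:7](F)=[CH2:4]`, and how far does that number differ from one level of theory to another?

Start with the bonds: C9-C3 forms and C6-C4 breaks. Now read the labels along the reactant. C6 carries the methyl group and is joined to C2 and C4. C2 is double-bonded to the end carbon C9. C4 is joined to C7, which carries the fluorine and is double-bonded to the end carbon C3. These two end carbons, C9 and C3, are the atoms that join. On one side of the new bond, C2-C6 rises to a double bond and C9-C2 drops to a single bond. On the other side, C4-C7 rises to a double bond and C7-C3 drops to a single bond. The product `[CH2:4]=[C:7](F)[CH2:3][CH2:9]/[CH:2]=[CH:6]/C` keeps the fluorine on C7 and the methyl group on C6. As drawn, from left to right, this step is a Cope rearrangement.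

The saddle point of this step and the minima on both sides were optimised at B3LYP-D3(BJ)/def2-SVP in gas phase. At that saddle point the reacting atoms form a ring of six atoms, in a chair. Every other level here is a single point on those geometries. Two things are open. How high is the barrier at each level? And how far does each value lie from the one at the geometry's own level?

What follows is electronic energy at B3LYP-D3(BJ)/def2-SVP in the gas phase, with each barrier counted from the reactant at its lowest located minimum, wherever nothing else is named. On that footing the step faces a barrier of 32.2 kcal/mol at B3LYP-D3(BJ)/def2-SVP in the gas phase, in electronic energy, above the reactant at its lowest located minimum. Now the other levels, one at a time. The calculation gives the step a barrier of 33.9 kcal/mol at B3LYP/6-31G(d)//B3LYP-D3(BJ)/def2-SVP in the gas phase, in electronic energy, above the reactant at its lowest located minimum. Beside it stands a barrier of 34.5 kcal/mol at B3LYP/def2-SVP//B3LYP-D3(BJ)/def2-SVP in the gas phase, in electronic energy, above the reactant at its lowest located minimum. Next comes a barrier of 32.0 kcal/mol at B3LYP-D3(BJ)/def2-TZVP//B3LYP-D3(BJ)/def2-SVP in the gas phase, in electronic energy, above the reactant at its lowest located minimum. The fourth entry in the series is a barrier of 38.1 kcal/mol at ωB97M-V/def2-TZVP//B3LYP-D3(BJ)/def2-SVP in the gas phase, in electronic energy, above the reactant at its lowest located minimum. The series closes with a barrier of 37.8 kcal/mol at ωB97X-D/6-311+G(d,p)//B3LYP-D3(BJ)/def2-SVP in the gas phase, in electronic energy, above the reactant at its lowest located minimum.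

What about the two ends of the path? At the geometry's own level the step has a reaction energy of -2.3 kcal/mol at B3LYP-D3(BJ)/def2-SVP in the gas phase, in electronic energy, between the reactant and the product, each at its lowest located minimum. The same pair of minima shows a reaction energy of -3.3 kcal/mol at B3LYP/6-31G(d)//B3LYP-D3(BJ)/def2-SVP in the gas phase, in electronic energy, between the reactant and the product, each at its lowest located minimum. Then comes a reaction energy of -3.2 kcal/mol at B3LYP/def2-SVP//B3LYP-D3(BJ)/def2-SVP in the gas phase, in electronic energy, between the reactant and the product, each at its lowest located minimum. The series continues with a reaction energy of -2.0 kcal/mol at B3LYP-D3(BJ)/def2-TZVP//B3LYP-D3(BJ)/def2-SVP in the gas phase, in electronic energy, between the reactant and the product, each at its lowest located minimum. Next stands a reaction energy of -1.4 kcal/mol at ωB97M-V/def2-TZVP//B3LYP-D3(BJ)/def2-SVP in the gas phase, in electronic energy, between the reactant and the product, each at its lowest located minimum. The last entry is a reaction energy of -1.6 kcal/mol at ωB97X-D/6-311+G(d,p)//B3LYP-D3(BJ)/def2-SVP in the gas phase, in electronic energy, between the reactant and the product, each at its lowest located minimum.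

Now set each barrier against the geometry's own level, in the same order. With B3LYP-D3(BJ)/def2-SVP as the reference, B3LYP/6-31G(d)//B3LYP-D3(BJ)/def2-SVP gives a barrier, counted from the reactant at its lowest located minimum, that is 1.7 kcal/mol higher, in electronic energy in the gas phase. Turning to the second level, with B3LYP-D3(BJ)/def2-SVP as the reference, B3LYP/def2-SVP//B3LYP-D3(BJ)/def2-SVP gives a barrier, counted from the reactant at its lowest located minimum, that is 2.3 kcal/mol higher, in electronic energy in the gas phase. For the third, with B3LYP-D3(BJ)/def2-SVP as the reference, B3LYP-D3(BJ)/def2-TZVP//B3LYP-D3(BJ)/def2-SVP moves the barrier, counted from the reactant at its lowest located minimum, by no more than 0.2 kcal/mol, in electronic energy in the gas phase: the two values count as about the same. For the fourth, with B3LYP-D3(BJ)/def2-SVP as the reference, ωB97M-V/def2-TZVP//B3LYP-D3(BJ)/def2-SVP gives a barrier, counted from the reactant at its lowest located minimum, that is 5.9 kcal/mol higher, in electronic energy in the gas phase. And for the last, with B3LYP-D3(BJ)/def2-SVP as the reference, ωB97X-D/6-311+G(d,p)//B3LYP-D3(BJ)/def2-SVP gives a barrier, counted from the reactant at its lowest located minimum, that is 5.6 kcal/mol higher, in electronic energy in the gas phase.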